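One group separates these two reactions: the aryl ring of the aldehyde. One member carries pentafluorophenyl, `O=CCc1c(F)c(F)c(F)c(F)c1F`; the other carries 3,5-difluorophenyl, `O=CCc1cc(F)cc(F)c1`. At three ring positions the first has fluorine and the second has hydrogen, and nothing else differs. Both aldehydes meet the same partner, `C=C/C=C/Cl`.

The pentafluorophenyl reaction as drawn is `Cl/[CH:8]=[CH:1]/[CH:3]=[CH2:6].Fc1c(F)c(F)c(C[CH:4]=[O:9])c(F)c1F>>Fc1c(F)c(F)c(C[C@@H:4]2[CH2:6][CH:3]=[CH:1][C@@H:8](Cl)[O:9]2)c(F)c1F`. Read off the drawing, C6-C4 and C8-O9 form, and a ring of six atoms closes, holding O9, C4, C6, C3, C1 and C8. C4-O9 drops to a single bond, C6-C3 drops to a single bond, C1-C8 drops to a single bond, and C3-C1 rises to a double bond.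

Where does the change sit relative to all this? On none of these atoms. The aryl ring hangs on a methylene carbon, and that methylene is joined to C4, a carbon that gains a bond. The varied positions lie on the ring itself, beyond that methylene.

A sceptic wants three things settled before saying anything about such a change. Does it reach the barrier at all? Does it reach C6-C4, the bond at the carbon nearest to it, in a way that C8-O9 does not share? And does it reach the end of the step?

An energy needs its terms stated. Unless something else is named, an energy here is an electronic energy at ωB97M-V/def2-TZVP on geometries from B3LYP-D3(BJ)/def2-SVP in the gas phase and a barrier is counted from the separated molecules. The members are compared by their exo transition states, and the endo ones are left out. On the barrier, going from the 3,5-difluorophenyl member to the pentafluorophenyl member raises the barrier in electronic energy above the separated molecules at ωB97M-V/def2-TZVP//B3LYP-D3(BJ)/def2-SVP in the gas phase by 1.6 kcal/mol, from 22.7 kcal/mol to 24.3 kcal/mol.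

Next come the bonds at each saddle point, and a measure for them is needed. Bond orders are Wiberg bond orders in the IAO basis, at B3LYP-D3(BJ)/def2-SVP. Take C6-C4 now, the bond at the carbon bearing the methylene. Has it come further than C8-O9 in each member? At the transition state of the 3,5-difluorophenyl member, C8-O9 is less advanced than C6-C4, and C6-C4 is further along than C8-O9 at the transition state of the pentafluorophenyl member.

Those are statements inside each member. What of the members side by side, in the progress of each bond and in synchronicity? The two members are about the same in the mean share of their change in bond order that the two forming bonds have made, the share of its change in bond order that C6-C4 has made, the share of its change in bond order that C8-O9 has made and the synchronicity, all at the transition state.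

Where does the step end? The reaction energy in electronic energy between the separate, relaxed molecules of the two sides at ωB97M-V/def2-TZVP//B3LYP-D3(BJ)/def2-SVP in the gas phase for the 3,5-difluorophenyl member, -34.2 kcal/mol, and that for the pentafluorophenyl member, -34.2 kcal/mol, are about the same.

One check remains: the method used for the geometries themselves, for the reader to set beside the first pair of barriers. There, the barrier in electronic energy above the separated molecules at B3LYP-D3(BJ)/def2-SVP in the gas phase for the pentafluorophenyl member, 18.0 kcal/mol, is higher than that for the 3,5-difluorophenyl member, 16.9 kcal/mol.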